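Look at the two dienes as drawn: `[CH2:5]=[CH:9]/[CH:1]=[CH:2]/SCC` carries an ethylthio group and `[CH2:5]=[CH:9]/[CH:1]=[CH:2]/C(F)(F)F` a trifluoromethyl group, and both meet the same partner, `[CH2:8]=[CH:4]C=O`. That group is the one change, and it stands on C2, an end of the diene and an atom that gains a bond. C2 bonds to C4, the carbon that carries the aldehyde group, and C5, the bare methylene end of the diene, bonds to C8, the methylene end of the partner. So C2-C4 and C5-C8 form, and a six-membered ring closes. C9-C1 rises to a double bond, while C5-C9, C1-C2 and C8-C4 each drop to a single bond. The drawn products are `CCS[C@@H]1C=CCC[C@@H]1C=O` and `O=C[C@H]1CCC=C[C@H]1C(F)(F)F`.

What does the swap do to the barrier? What does it do at C2-C4, the new bond on the carbon with the group, and at C5-C8, the new bond at the other end? How evenly do the two bonds come in?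

Barriers are counted from the separated molecules; unless something else is named they are given in electronic energy, in the gas phase, at ωB97M-V/def2-TZVP//B3LYP-D3(BJ)/def2-SVP. Now the swap on C2: going from the trifluoromethyl member to the ethylthio member lowers the barrier in electronic energy above the separated molecules at ωB97M-V/def2-TZVP//B3LYP-D3(BJ)/def2-SVP in the gas phase by 2.4 kcal/mol, from 16.3 kcal/mol to 13.9 kcal/mol.

The group stands on C2. The bond to look at now is C2-C4, and the question is how long it is at each transition state. In the calculation, C2-C4 at the transition state of the ethylthio member, 2.79 Å, is longer than that bond at the transition state of the trifluoromethyl member, 2.52 Å. At the other end of the diene, C5-C8 at the transition state of the trifluoromethyl member, 2.07 Å, is longer than that bond at the transition state of the ethylthio member, 2.00 Å.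

Which of the two new bonds has come further in each member? Bond orders are Wiberg bond orders in the IAO basis, at B3LYP-D3(BJ)/def2-SVP. At the transition state of the ethylthio member, C2-C4 is less advanced than C5-C8, and C5-C8 is further along than C2-C4 at the transition state of the trifluoromethyl member. How much of the two bonds is there overall? The mean share of their change in bond order that the two forming bonds have made at the transition state of the trifluoromethyl member, 33%, and that at the transition state of the ethylthio member, 31%, are about the same, and the transition state is early in both members. How even is the change across the two? The synchronicity at the transition state of the ethylthio member, 0.45, is smaller than that at the transition state of the trifluoromethyl member, 0.66.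

Where does the step end? The reaction energy in electronic energy between the separate, relaxed molecules of the two sides at ωB97M-V/def2-TZVP//B3LYP-D3(BJ)/def2-SVP in the gas phase for the ethylthio member, -42.5 kcal/mol, is higher than that for the trifluoromethyl member, -44.2 kcal/mol.

The pair of barriers can also be read at the method used for the geometries: the barrier in electronic energy above the separated molecules at B3LYP-D3(BJ)/def2-SVP in the gas phase for the ethylthio member, 5.0 kcal/mol, is lower than that for the trifluoromethyl member, 8.5 kcal/mol.

Does the barrier go along with the C2-C4 distance at the transition state?

In this pair the lower barrier in electronic energy above the separated molecules at ωB97M-V/def2-TZVP//B3LYP-D3(BJ)/def2-SVP in the gas phase goes with the longer C2-C4 distance at the transition state.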